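`CCOC(=O)c1ccc[c:1]([O:9][C:7](C)=[S:2])c1`

The bonds that have to be made and broken are C1-S2, which forms, and C1-O9, which breaks, in the reaction as drawn: `CCOC(=O)c1ccc[c:1]([O:9][C:7](C)=[S:2])c1>>CCOC(=O)c1ccc[c:1]([S:2][C:7](C)=[O:9])c1`. As drawn, from left to right, this step is a 1,3 shift of an aryl group from oxygen to sulfur in O-aryl thiono compounds.

The molecule on the left is a thiono ester of acetic acid, drawn as `CCOC(=O)c1ccc[c:1]([O:9][C:7](C)=[S:2])c1`. Its ring carbon C1 bears O9, O9 is joined by a single bond to C7, and C7 carries a methyl group and a double bond to S2. The atoms C1, O9, C7 and S2 form an open chain with S2 at its end. The molecule on the right, `CCOC(=O)c1ccc[c:1]([S:2][C:7](C)=[O:9])c1`, is a thioester of acetic acid whose sulfur bears the aryl ring. Its chain runs C1, S2, C7, O9, with O9 at the end, and C7 carries the methyl group and a double bond to O9. The two molecules are isomers, and neither bears a formal charge.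

Between the two sides, O9-C7 rises to a double bond and C7-S2 drops to a single bond. C1 is a ring carbon of a six-membered aromatic ring and carries no hydrogen. Each of its two ring neighbours bears a hydrogen. One of these neighbours separates C1 from the ring carbon that holds the ethyl ester group, which places that group meta to C1.

Each reaction energy is taken between the reactant and the product, each at its lowest located minimum; all energies are electronic energies in the gas phase; the two levels differ in how the energy is computed, not in the structures: the geometries are those of B3LYP-D3(BJ)/def2-SVP. This step's reaction energy reads -11.0 kcal/mol at B3LYP-D3(BJ)/def2-SVP and -12.0 kcal/mol at ωB97M-V/def2-TZVP: a shift of -1.0 kcal/mol. For this class (253 counted steps), the shift has its median at -1.4 kcal/mol; -1.9 kcal/mol to -1.0 kcal/mol holds eight of ten; among those counted, this step lies at the upper end of that span. For a further step in this class, its reaction energy at B3LYP-D3(BJ)/def2-SVP less 1.4 kcal/mol stands for the one at ωB97M-V/def2-TZVP, give or take 0.5 kcal/mol, as far as that span reaches from the median; what the margin covers is the shift's spread among the counted steps, not the error of either level. Worked on this step, -11.0 kcal/mol less 1.4 kcal/mol makes -12.4 kcal/mol, against -12.0 kcal/mol at ωB97M-V/def2-TZVP, a gap of 0.4 kcal/mol, inside the margin; taken over unchanged, the value at B3LYP-D3(BJ)/def2-SVP would lie 1.0 kcal/mol from the one at ωB97M-V/def2-TZVP.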